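`O=[C:5]=[CH:1]Br.N#Cc1cccc([CH:7]=[O:2])c1>>N#Cc1cccc([C@@H:7]2[C@@H:1](Br)[C:5](=O)[O:2]2)c1`

`O=[C:5]=[CH:1]F.N#Cc1cccc([CH:7]=[O:2])c1>>N#Cc1cccc([C@@H:7]2[C@@H:1](F)[C:5](=O)[O:2]2)c1`

As drawn, from left to right, either reaction is a [2+2] cycloaddition of a ketene with a carbonyl compound to a beta-lactone.

A single atom separates the two structures: the bromo member carries bromine on C1 of the ketene, and the fluoro member carries fluorine on that same atom. Each ketene is a chain of two carbons and one oxygen, with C1 doubly bonded to C5 and C5 doubly bonded to its oxygen; C1 also holds one hydrogen. The partner in both reactions is the same aldehyde, a benzene ring with a formyl group, made up of C7 and O2, and a cyano group in a meta relationship. Two bonds form, in the same way for both members: C1-C7 joins the terminal ketene carbon to the aldehyde carbon, and C5-O2 joins the central ketene carbon to the aldehyde oxygen. C1-C5 drops to a single bond, C7-O2 drops to a single bond, and no bond breaks as drawn. The varied halogen sits on a reacting atom, C1, which gains a bond to C7. Each product holds a four-membered ring of C1, C5, O2 and C7. In that ring C5 keeps its exocyclic carbonyl oxygen, C1 bears the halogen and one hydrogen, and C7 bears the cyanophenyl group and one hydrogen.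

The geometries come from the gas phase for both media; which barrier is the lower is said only for gaps over 1.0 kcal/mol; electronic energy and the level B3LYP-D3(BJ)/def2-SVP apply to every barrier here; the zero of both barriers is the separated molecules.

For the bromo member the barrier in the gas phase is 11.9 kcal/mol, for the fluoro member it is 6.3 kcal/mol; between the two lies a gap of 5.6 kcal/mol, the fluoro member being the lower.

The bromo member comes to a barrier of 9.4 kcal/mol in a conductor-like polarizable continuum model of acetonitrile, the fluoro member to one of 4.9 kcal/mol; between the two lies a gap of 4.5 kcal/mol, the fluoro member being the lower.

Set against the gas phase, the conductor-like model of acetonitrile moves the bromo member's barrier by -2.5 kcal/mol and the fluoro member's by -1.4 kcal/mol; with its sign, as the fluoro member's barrier less the bromo member's, the gap reads -5.6 kcal/mol and then -4.5 kcal/mol: a move of 1.1 kcal/mol.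

With 455 pairs of 355 reactions of this class counted, a gap moves by 0.7 kcal/mol in the median where a barrier moves by 0.9 kcal/mol (sizes alone), and by 1.5 kcal/mol or less in eight pairs of ten; among the 332 pairs with a called gap in the gas phase the order is the same in the conductor-like model of acetonitrile for 306, the other way round for 5 and too close to call for 21; this pair is one of those counted.

For a further pair of this class, the gap in the gas phase stands for the gap in the conductor-like model of acetonitrile, give or take 1.5 kcal/mol in eight cases of ten; the barriers themselves move somewhat further: 0.9 kcal/mol in the median against 0.7 kcal/mol, less than twice as far; what is counted is what the change of medium does to a pair's gap, not the error of the continuum model.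

The gap of this pair moves by 1.1 kcal/mol, which lies within the 1.5 kcal/mol that covers eight cases of ten; the pair's order holds: the fluoro member has the lower barrier in the gas phase and in the conductor-like model of acetonitrile.

How often such an estimate holds was counted on some computed cases of the class; for further cases it may hold less often.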